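I begin with what the drawing shows. The reactant is `N[C@@H:8]([OH:2])[O:5][CH:7]=O`. C8 carries four things: an amino group, the hydroxyl oxygen O2, a hydrogen, and the ester oxygen O5. O5 links C8 to the formyl carbon C7. The labelled drawing of the other channel is `N[C@@H:8](O)[O:5][CH:7]=O`, and I call that hydrogen H8 because it starts on C8.

Now the fork. In channel 2, written `N[C@@H:8]([OH:2])[O:5][CH:7]=O>>N[CH:8]=[O:5].O=[CH:7][OH:2]`, C7-O2 forms, C7-O5 breaks and C8-O2 breaks. The products are `NC=O` and `O=CO`. In channel 1, written `N[C@@H:8](O)[O:5][CH:7]=O>>N[C:8](O)=[O:5].O=[CH2:7]`, C7-H8 forms, C8-H8 breaks and C7-O5 breaks. The products are `N[C:8](=[O:5])O` and `[CH2:7]=O`. In each channel the reacting atoms form a ring of four atoms at the saddle point. In each, C8-O5 rises to a double bond. What differs is the group that C7 receives from C8.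

What would one expect from the structures alone? The forecaster reasoned that a hydrogen bridging two carbons would get no lone-pair help and should sit high. The forecaster pictured O2 leaning onto C7 with a lone pair of its own, much as a nucleophile would add to an ester carbonyl. The forecaster thought that the amino group would steady positive character on C8. It reasoned that the oxygen shift should have the lower barrier, and it expected a gap between the two barriers.

I commit to channel 2 and look at its saddle point. A word on terms: by bond order is meant the Wiberg bond order in the IAO basis, by charge the IAO charge, at B3LYP-D3(BJ)/def2-SVP on the data set's geometries. On the bond that forms and the ester bond: C7-O2 stands at 43% of its change in bond order at the transition state of channel 2, and C7-O5 stands at 48% of its change in bond order. On the hydroxyl bond: C8-O2 stands at 60% of its change in bond order. Setting the two bonds of O2 side by side, at the transition state of channel 2, C7-O2 is less advanced than C8-O2. The calculation puts a charge of -0.59 e on O2 at the transition state of channel 2 and a charge of 0.42 e on C7.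

Next, channel 1. For the two bonds at C7: C7-H8 stands at 48% of its change in bond order at the transition state of channel 1, and C7-O5 stands at 46% of its change in bond order. The calculation finds that C7-H8 and C7-O5 are about equally far along at the transition state of channel 1. For the bond that gives up the hydrogen: C8-H8 stands at 59% of its change in bond order at the transition state of channel 1. The calculation puts a charge of 0.00 e on H8 and a charge of 0.54 e on C8. On where the saddle points stand: the transition state is central in both channels.

Now I need energies. The convention: the level is B3LYP-D3/TZVP in the gas phase and the energies are given in electronic energy, unless something else is named; a barrier is counted from the reactant as the data set optimised it on its own. The energies are the RGD1 data set's own, at B3LYP-D3/TZVP; the set assigned each saddle point to its reaction with a trained classifier and reports no path followed from any of them at a DFT level; bond orders and charges are ours, at B3LYP-D3(BJ)/def2-SVP on the data set's geometries.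

On which barrier lies where: the blind forecast that channel 2 would have the lower barrier holds: the barrier in electronic energy at B3LYP-D3/TZVP in the gas phase (above the reactant as the data set optimised it on its own) on channel 1, 55.8 kcal/mol, is higher than that on channel 2, 41.4 kcal/mol. The calculation finds that the barrier in electronic energy at B3LYP-D3/TZVP in the gas phase (above the reactant as the data set optimised it on its own) of channel 2 lies 14.4 kcal/mol below that of channel 1. On the size of the gap: the blind forecast of 7.0 kcal/mol for the gap by which channel 2 would lie below the other, both barriers taken in electronic energy at B3LYP-D3/TZVP in the gas phase (above the reactant as the data set optimised it on its own), came out 7.4 kcal/mol too small. No winner is named among these channels: the data set holds further channels from this reactant that are not told here.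

One question remains, the product sides. The calculation finds that the reaction energy in electronic energy at B3LYP-D3/TZVP in the gas phase (between the molecules of the two sides, each as the data set optimised it on its own) on channel 2, -1.0 kcal/mol, is lower than that on channel 1, 10.3 kcal/mol.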